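Student: What happens along the path when this anion parts with its carbon dioxide?

Tutor: Begin with the bonds that have to be made and broken. The reaction as drawn is `CC(C)C[C@:9](C(C)C)([C:3](=[O:10])[O-:1])[N+:2](=[O:7])[O-:6]>>CC(C)C/[C:9](C(C)C)=[N+:2](/[O-:7])[O-:6].[C:3](=[O:10])=[O:1]`: C3-C9 breaks, and the drawing marks no bond that forms. That cut leaves two species. As drawn, from left to right, this step is a loss of carbon dioxide from a nitroacetate anion.

Now read the reactant, `CC(C)C[C@@:9]([C:3](=[O:10])[O-:1])(C(C)C)[N+:2](=[O:7])[O-:6]`. C9 carries four groups: an isobutyl chain, an isopropyl group, the carboxylate carbon C3 and the nitrogen N2 of the nitro group. C3 is bonded to O10 by a double bond and to O1 by a single bond, and O1 bears the negative charge. N2 bears a positive charge, with a double bond to O7 and a single bond to O6, and O6 is negatively charged.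

On the right stand `CC(C)C[C:9](C(C)C)=[N+:2]([O-:7])[O-:6]` and `[O:10]=[C:3]=[O:1]`. C3 leaves with O1 and O10 as carbon dioxide, so O1-C3 rises to a double bond. C9 stays on N2, C9-N2 rises to a double bond, and N2-O7 drops to a single bond. O7 now bears a negative charge beside O6. C9, bound to four groups on the left, is bound to three on the right: the isobutyl chain, the isopropyl group and N2.

Those are the drawn changes, and the path comes next. Here the level is B3LYP-D3(BJ)/ma-def2-SVP (with p functions on hydrogen) in a conductor-like polarizable continuum model of water, energies are told in electronic energy and a barrier is measured from the minimum at the reactant end of the path, save where something else is named; the geometries were optimised in that medium too. The bond orders are of Wiberg's kind, in the IAO basis.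

Look at C3-C9: the point at 5% of the stretch of the path in which the bonds change has an electronic energy at B3LYP-D3(BJ)/ma-def2-SVP (with p functions on hydrogen) in a conductor-like polarizable continuum model of water of 1.7 kcal/mol above the minimum at the reactant end of the path, with 1.69 Å for C3-C9 (bond order 0.77).

By which point has this bond made half of its change? C3-C9 has made half of its change by 48% of the stretch of the path in which the bonds change.

Where does the transition state lie? 66% of that stretch lies before the transition state.

How far has the breaking bond come at the transition state? Early or late is judged here by the bond order: the breaking bond has come 72% of its way at the transition state (early under 40%, late over 60%), which makes it late; the place on the way, in per cent of the stretch, is a second measure.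

The path runs in one stage.

How high is that transition state? The climb comes out as a 10.0 kcal/mol barrier in electronic energy above the minimum at the reactant end of the path at B3LYP-D3(BJ)/ma-def2-SVP (with p functions on hydrogen) in a conductor-like polarizable continuum model of water. Beside it stands a 14.5 kcal/mol barrier in electronic energy above the minimum at the reactant end of the path at ωB97M-V/def2-TZVP//B3LYP-D3(BJ)/ma-def2-SVP (with p functions on hydrogen) in a conductor-like polarizable continuum model of water.

Keep your eye on C3 and C9: the point at 99% of the stretch of the path in which the bonds change has an electronic energy at B3LYP-D3(BJ)/ma-def2-SVP (with p functions on hydrogen) in a conductor-like polarizable continuum model of water of 7.5 kcal/mol above the minimum at the reactant end of the path, with 2.62 Å for C3-C9 (bond order 0.05).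

The point at 99% of that stretch is not the path's end: its energy stands 2.9 kcal/mol above the minimum at the product end of the path. The calculation gives a reaction energy of 4.6 kcal/mol in electronic energy between the minima at the two ends of the path at B3LYP-D3(BJ)/ma-def2-SVP (with p functions on hydrogen) in a conductor-like polarizable continuum model of water.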